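`O=C(O)C/N=[CH:6]\[C:2](=[O:9])[NH2:3]`

Let us start at the board with the bonds. C6-O9 forms and C2-C6 breaks. Here is the whole step with its labels: `O=C(O)C/N=[CH:6]\[C:2](=[O:9])[NH2:3]>>O=C(O)C/N=[CH:6]\[O:9][C-:2]=[NH2+:3]`. In the reactant `[NH2:3][C:2](=[O:9])/[CH:6]=N\CC(=O)O`, C6 is the imine carbon, and it carries the amide carbon C2, which in turn holds O9 and N3. In the product `[NH2+:3]=[C-:2][O:9]/[CH:6]=N\CC(=O)O`, O9 stands between C6 and C2. C2 is then drawn with a negative formal charge and N3 with a positive one. As drawn, C2-O9 drops to a single bond and C2-N3 rises to a double bond.

What does the saddle point look like? C2, C6 and O9 form a ring of three atoms there, and N3 is outside that ring, so C2-N3 is a changing bond that lies outside it.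

We have a convention to fix now: the level is B3LYP-D3(BJ)/def2-SVP in the gas phase and the energies are given in electronic energy, unless something else is named; a barrier is counted from the minimum at the reactant end of the path. The saddle point and the minima on both sides were optimised at that level, and every other level is a single point on those structures.

How high is the barrier for moving C6 across to O9, and what do the other two levels make of it? As the calculation has it, keeping the structures of the saddle point and of the minima on both sides as B3LYP-D3(BJ)/def2-SVP gave them, the barrier in electronic energy above the minimum at the reactant end of the path in the gas phase is 66.7 kcal/mol at B3LYP-D3(BJ)/def2-SVP, 63.8 kcal/mol at M06-2X/def2-TZVP and 64.5 kcal/mol at ωB97M-V/def2-TZVP.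

What does the step cost from one end of the path to the other? At the geometry's own level we get a reaction energy in electronic energy between the minima at the two ends of the path at B3LYP-D3(BJ)/def2-SVP in the gas phase that comes to 39.6 kcal/mol. The second level on our list gives a reaction energy in electronic energy between the minima at the two ends of the path at M06-2X/def2-TZVP//B3LYP-D3(BJ)/def2-SVP in the gas phase that comes to 35.4 kcal/mol. From the third comes a reaction energy in electronic energy between the minima at the two ends of the path at ωB97M-V/def2-TZVP//B3LYP-D3(BJ)/def2-SVP in the gas phase that comes to 35.7 kcal/mol.

Now we write the shifts in the barrier next to the level names, in the same order. For the second level, set against B3LYP-D3(BJ)/def2-SVP, M06-2X/def2-TZVP//B3LYP-D3(BJ)/def2-SVP lowers the barrier, counted from the minimum at the reactant end of the path, by 2.9 kcal/mol, both in electronic energy in the gas phase. For the third, set against B3LYP-D3(BJ)/def2-SVP, ωB97M-V/def2-TZVP//B3LYP-D3(BJ)/def2-SVP lowers the barrier, counted from the minimum at the reactant end of the path, by 2.2 kcal/mol, both in electronic energy in the gas phase.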